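`C[O:1][C:8](=O)[N:6]=[C:4](N)N`

The bonds of this step change within a ring of four atoms at the saddle point, O1, C8, N6 and C4, and the step is drawn as `C[O:1][C:8](=O)[N:6]=[C:4](N)N>>C[O:1][C:4](N)(N)[N:6]=[C:8]=O`. In this step a carbon-oxygen bond forms, a carbon-oxygen bond breaks, a carbon-nitrogen single bond becomes a double bond and a carbon-nitrogen double bond becomes a single bond; the steps of its class, steps that start from one molecule, taken from a public data set and computed anew, all share this pattern of bonds between the same elements. Membership goes by the changing bonds and by which of them share an atom, not by what else the molecule bears; the largest member has 9 non-hydrogen atoms.

The reactant is one open-chain molecule, a guanidine unit whose N6 bears a methoxycarbonyl group. Its C8 is a carbonyl carbon, carrying a doubly bonded oxygen, the methoxy oxygen O1 with its methyl group, and N6. N6 bears no hydrogen and stands between the two carbons, with a single bond to C8 and a double bond to C4. C4 carries two amino groups beside N6. Along the chain, O1 and C4 are separated by C8 and N6. In the step, C8-O1 breaks and C4-O1 forms, while C8-N6 rises to a double bond and C4-N6 drops to a single bond. The product is again one molecule: C4 now bears the methoxy group, both amino groups and N6, all through single bonds, and C8 has two double bonds, one to N6 and one to its oxygen, which make up an isocyanate group. Both barriers count from the minimum at the reactant end of the path, at B3LYP-D3(BJ)/def2-SVP in the gas phase, with geometries and harmonic frequencies of that level; in this class one molecule passes through the saddle point. No vibration is ever at rest; what all of them keep at absolute zero is the zero-point energy, and its change enters the barrier. This step's barrier goes from 42.0 kcal/mol in electronic energy to 39.9 kcal/mol with zero-point energy: by -2.1 kcal/mol. 66 of this class's steps give a median correction of -2.2 kcal/mol; their middle four fifths span -2.8 kcal/mol to -1.3 kcal/mol; the step told here lies inside that range. On a further step of the class take 2.2 kcal/mol off the electronic barrier and keep a margin of 0.9 kcal/mol: that held in at least four of five counted steps. Here: 42.0 kcal/mol less 2.2 kcal/mol leaves 39.8 kcal/mol, against 39.9 kcal/mol computed: 0.1 kcal/mol apart, inside the margin.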